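Start with what is drawn. The reactant `CC(=O)[NH:9][CH2:1][CH2:8]C` is an amide whose nitrogen N9 carries an acetyl group on one side and a propyl chain on the other. C1 is the chain carbon attached directly to N9. It bears the hydrogen H1 and is joined to the methylene carbon C8, which in turn carries the terminal methyl group. On the product side stand `CC(=O)[NH+:9]=[CH-:1]` and `C[CH3:8]`. Reading one against the other, C8-C1 breaks, C1-H1 breaks, and C8-H1 forms. C8 leaves with its methyl group and with H1 as a saturated two-carbon hydrocarbon. C1 stays on N9 with a formal negative charge, next to a formally positive nitrogen, and the C1-N9 bond is drawn double in the product. The atoms C1, H1 and C8 make up a three-membered ring at the transition state, and C1-N9 lies outside that ring.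

What would one expect from these structures alone? The forecaster reasoned that a saturated amide with no leaving group offers nothing to help this fragmentation. It reasoned that two bonds are given up for one new bond, and that the help from the nitrogen lone pair at C1 would not make up the cost. The barrier was therefore expected to be very large. The forecaster pictured a transition state close to the products, with the carbon-carbon bond already long and H1 bridging the two carbons. Within the hydrogen shift, the forecaster thought that C1-H1 would give way before C8-H1 tightened, because the departing carbon would pull the hydrogen over only once the carbon-carbon bond had let go. The forecaster also argued that no intermediate could persist between the two ends, so the whole change should run in a single stage over one saddle.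

Now the conventions for following the path: the level is B3LYP-D3(BJ)/def2-SVP in the gas phase and the energies are given in electronic energy, unless something else is named; a barrier is counted from the minimum at the reactant end of the path. For the bonds, bond orders are Wiberg bond orders in the IAO basis and charges are IAO charges.

The place to look on the way up is the triangle of C1, H1 and C8, and how close H1 has come to its new partner: at 27% of the stretch of the path in which the bonds change the electronic energy at B3LYP-D3(BJ)/def2-SVP in the gas phase is 77.3 kcal/mol above the minimum at the reactant end of the path, with C8-H1 at 1.73 Å (bond order 0.10), C1-H1 at 1.11 Å (0.84), C8-C1 at 2.30 Å (0.69).

At the top of the path the calculation finds an 84.6 kcal/mol barrier in electronic energy above the minimum at the reactant end of the path at B3LYP-D3(BJ)/def2-SVP in the gas phase. A single-point energy on the same geometry gives an 89.1 kcal/mol barrier in electronic energy above the minimum at the reactant end of the path at ωB97M-V/def2-TZVP//B3LYP-D3(BJ)/def2-SVP in the gas phase. On the height, the blind forecast of 92.0 kcal/mol for the barrier in electronic energy above the minimum at the reactant end of the path at B3LYP-D3(BJ)/def2-SVP in the gas phase lies 7.4 kcal/mol over the calculated value.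

Where on the path does this summit stand? The blind forecast that the transition state would be late does not hold: judged by how far the bond changes have come, the transition state is central.

Beyond the saddle the thing to watch is how the two fragments part, and where H1 now sits between the two carbons: at 76% of the stretch of the path in which the bonds change the electronic energy at B3LYP-D3(BJ)/def2-SVP in the gas phase is 77.1 kcal/mol above the minimum at the reactant end of the path, with C8-H1 at 1.12 Å (bond order 0.82), C1-H1 at 1.73 Å (0.13), C8-C1 at 2.66 Å (0.12).

How many stages does the path have? The blind forecast that the path would run in one stage holds: along the path the bonds change in one stage.

That leaves the sequence within the hydrogen shift. The forecast that C1-H1 would change before C8-H1 along the path stays open: the calculation does not settle it.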